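Which bonds change in this reaction, and how high is its barrier? `[C@H]1([C@@]23[C@H](O)CCC(C)(C)[C@@H]3[C@H]([C@H](O1)C1=C[C@@](C)([CH:3]=[CH2:9])CC[C@@H]12)O)OC.c1c(ccc(c1)F)[C:2]#[N+:5][O-:4]>>[C:2]1(c2ccc(cc2)F)[CH2:9][C@@H:3]([C@]2(CC[C@@H]3[C@]45[C@@H](CCC([C@@H]5[C@@H](O)[C@H](O[C@@H]4OC)C3=C2)(C)C)O)C)[O:4][N:5]=1`

Good question; let us read the drawing before anything else. C9 is the terminal methylene of the vinyl group and carries two hydrogens. C3 is the other vinyl carbon. It bears one hydrogen and is joined to a ring carbon that also holds a methyl group. In the other molecule, C2 carries the fluorophenyl ring and is triply bonded to N5, and N5 carries O4. Two bonds form, C9-C2 and C3-O4. C9-C3 becomes single, and C2-N5 becomes double. The product carries a new five-membered ring with one oxygen and one nitrogen in it.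

The drawing shows a cycloaddition of a nitrile oxide to a terminal alkene.

Before any numbers, consider what a forecaster made of this. The forecaster was given the drawings, the bonds that change, the method and what was asked, but no number. The forecaster expected C9-C2 to be the shorter forming bond at the saddle point, and it expected C3-O4 to be noticeably longer. The forecaster reasoned that C9 was accessible and that carbon-carbon overlap with C2 was favourable. The forecaster thought the fully substituted ring carbon next to C3 would hinder approach and hold O4 farther away. The forecaster judged that dispersion contact between the aryl ring and the polycyclic framework should lower the transition state relative to the isolated molecules. It reasoned that repulsion beside C3 would cost some of this back.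

Now for the calculation. The scale is gas-phase electronic energy, from the isolated molecules. A neural network potential named OrbMol v2 supplied both energies and geometries. The potential imitates ωB97M-V/def2-TZVPD. Geometries and energies both include a correction from a small network trained on similar steps at the potential's target DFT level.

Take the saddle point. The computed structure has lengths of 2.19 Å for C9-C2 and 2.34 Å for C3-O4 at the saddle point. The guess of 2.21 Å for C9-C2 came out 0.02 Å too long. For C3-O4, the forecast of 2.40 Å for C3-O4 came out 0.06 Å too long.

How far have the bonds changed in that picture? GFN2-xTB gave both the charges and the Wiberg bond orders. The calculation places C9-C2 with a bond order of 0.25 in the transition structure and C3-O4 with a bond order of 0.17. Inside the reacting groups the same structure has C9-C3 with a bond order of 1.71, C2-N5 with a bond order of 2.07 and N5-O4 with a bond order of 1.38.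

Which molecule gives electrons? The substrate has given up electron density at the saddle point, and the fluorophenyl nitrile oxide has taken up electron density at the transition state.

That brings us to your second question. The step has a 9.0 kcal/mol barrier. The blind guess of 10.5 kcal/mol for the barrier proved 1.5 kcal/mol too high. The barrier rests on one initial conformer.

Last, look at the other side of the step. The product has C9-C2 of length 1.50 Å at the product end of the path and C3-O4 measuring 1.45 Å at the product end. The step comes with a reaction energy of -57.2 kcal/mol between the separated, relaxed molecules of the two sides.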